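Which bonds have to be made and broken in `C=C[C:2]#[N+:7][O-:5].[CH2:3]=[S:4]>>C=C[C:2]1=[N:7][O:5][CH2:3][S:4]1`? Two bonds form: C2-S4 and O5-C3. No bond breaks outright. C2-N7 drops to a double bond, and S4-C3 drops to a single bond. N7-O5 is drawn as a single bond on both sides.

As drawn, from left to right, this step is a 1,3-dipolar cycloaddition of a nitrile oxide to a thiocarbonyl group.

What are the two molecules? The first is `C=C[C:2]#[N+:7][O-:5]`, the nitrile oxide. Its chain runs from C2 through N7 to O5: C2 is triple-bonded to N7, and N7 is joined to O5. N7 carries a formal positive charge and O5 a formal negative charge. The second is `[CH2:3]=[S:4]`, a thiocarbonyl group with nothing else around it: C3 is double-bonded to S4.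

What does each reacting atom bear? C2 carries a vinyl group, a chain of two carbons with a double bond of its own, drawn directly beside the triple bond. That double bond has no label and stands unchanged on both sides of the reaction. N7 and O5 carry no substituent. C3 carries two hydrogens, and S4 is bonded to C3 alone. The vinyl group on C2 is thus the one group other than hydrogen at the reacting atoms.

What does the product look like? It is `C=C[C:2]1=[N:7][O:5][CH2:3][S:4]1`. Going round its ring, C2 is double-bonded to N7, N7 is joined to O5, O5 to C3, C3 to S4, and S4 back to C2. That makes a ring of five atoms. The formal charges are gone. C3 is now a methylene group between O5 and S4, and C2 still bears the vinyl group.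

Which ends meet? The two ends of the chain, C2 and O5, each take one end of the thiocarbonyl group: C2 takes the sulfur S4, and O5 takes the carbon C3. N7, in the middle of the chain, takes on no new partner.

What shape do the reacting atoms take at the saddle point? There, C2, N7, O5, C3 and S4 form a ring of five atoms.

Counted from the complex of the two partners, the energies are electronic, at B3LYP-D3(BJ)/def2-SVP in the gas phase; how far a bond has come is measured by the share made of its change in Wiberg bond order from end to end of the path. 4.3 kcal/mol is the barrier, -37.1 kcal/mol the reaction energy. The saddle point in numbers: C2-S4 2.51 Å (bond order 0.25) and O5-C3 2.27 Å (bond order 0.25).

At the saddle point the two forming bonds have come 23% of their way on the mean; its class, 64 steps computed alike, has a median of 23%, with eight of ten from 18% to 24%: this step lies at that median. Halved at the median of their reaction energies, -35.4 kcal/mol, these steps show a median of 20% at the saddle points of the more downhill half and of 24% in the other half: in this class the bonds have come less far at the saddle points of the more downhill steps; this step is of the more downhill half. Its class beside two others computed alike, in the order of their median reaction energies; each gives that median and the median of how far the bonds have come at the saddle points: this step's own class, 64 steps: -35.4 kcal/mol, 23%; 399 steps of the kind a 1,3-dipolar cycloaddition of a nitrone to an alkene: -20.2 kcal/mol, 39%; 221 steps of the kind a Diels-Alder reaction of an azine with an alkene: -6.9 kcal/mol, 42%. A next step of this step's class has 5 points to allow for around the class's median: eight of ten or more of its steps keep within that; less far the more downhill that next step is. For steps of this kind the more reliable ωB97M-V/def2-TZVP puts the reaction energy about 10 kcal/mol lower than B3LYP-D3(BJ)/def2-SVP does, which would make it about -47 kcal/mol for this step. At ωB97M-V/def2-TZVP the median reaction energy for this step's class would be about -45 kcal/mol in place of -35.4 kcal/mol. At ωB97M-V/def2-TZVP the median reaction energy for the Diels-Alder reaction of an azine with an alkene would be about -13 kcal/mol in place of -6.9 kcal/mol.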